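Question: for the step `C[O:5][C:4]CC(F)F.C[SiH:8](C)C>>C[O:5][C@H:4](CC(F)F)[Si:8](C)(C)C`, how high is the barrier and what does the transition state look like?

The forecaster thought of O5 on the carbene carbon C4 and reasoned that its lone pair would feed the empty orbital of C4. As drawn, from left to right, this step is an insertion of a singlet carbene into the Si-H bond of a hydrosilane. Partner A is `C[O:5][C:4]CC(F)F`, which bears C4 and O5, and partner B is `C[SiH:8](C)C`, which bears H8 and Si8. As drawn, C4 bears two groups: the methoxy group through O5 and the difluoroethyl arm through its methylene carbon. Si8 bears three methyl groups and H8. In the drawing C4-Si8 and C4-H8 form and Si8-H8 breaks. C4 has four neighbours in the product: O5, the methylene carbon, Si8 and the former H8.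

The forecaster pictured a three-centre transition state. It reasoned that the partly filled orbital on C4 would take up H8 less eagerly than the empty orbital of an unstabilised carbene. The forecaster argued that the transition state would then have to build up more bonding before the energy turned over. Si8-H8 should on this account be stretched noticeably beyond its rest length. C4-Si8 should still be long at that stage. The forecaster expected the stabilisation of C4 to add to the cost of the step. It reasoned that the polar Si8-H8 bond would keep the barrier in check. The forecaster concluded that the transition state would be central, with the whole geometry lying between the partners and the product.

Now to the optimised saddle point. It carries a single imaginary frequency of 217i cm-1, and along the path the bonds change in one stage. The bond that breaks is the place to begin. The path starts from an Si8-H8 distance of 1.49 Å at the reactant end of the path, and the saddle point has an Si8-H8 distance of 1.54 Å at the transition state. The forecast of 1.70 Å for Si8-H8 is 0.16 Å longer than the calculated value. For the carbon-silicon bond, the path ends at a C4-Si8 distance of 1.92 Å at the product end of the path, and the saddle point has a C4-Si8 distance of 2.34 Å at the transition state. The forecast of 2.30 Å for C4-Si8 is 0.04 Å shorter than the calculated value and counts as a hit. The same structure has a C4-H8 distance of 1.84 Å, and the path ends with a C4-H8 distance of 1.11 Å at the product end of the path.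

Next comes the bonding itself: by bond order is meant the Wiberg bond order in the IAO basis, by charge the IAO charge, at B3LYP-D3(BJ)/def2-SVP. The saddle point has a bond order of 0.34 for C4-Si8 at the transition state, a bond order of 0.23 for C4-H8 and a bond order of 0.67 for Si8-H8. How far has each bond come on its way? C4-Si8 has covered 40% of the way to its product bond order, and C4-H8 has covered 24% of the way to its product bond order. Si8-H8 has covered 26% of the way to its product bond order, and at the transition state, Si8-H8 and C4-H8 are about equally far along. The three forming and breaking bonds have made 30% of their change in bond order on average at the transition state. The blind forecast that the transition state would be central does not hold: the transition state is early.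

What remains are the energies, and energies are given in free energy (low modes after Grimme, 1 atm) at ωB97X-D/def2-SVP//B3LYP-D3(BJ)/def2-SVP in the gas phase, unless something else is named, and a barrier is counted from the complex of the two partners. Reshaping the two partners is the price of reaching this geometry: the electronic distortion energy of partner A at B3LYP-D3(BJ)/def2-SVP in the gas phase, 2.1 kcal/mol, is smaller than that of partner B, 7.0 kcal/mol. Once the distorted partners meet, the calculation has an electronic interaction energy of -8.7 kcal/mol between the two distorted partners at the transition state at B3LYP-D3(BJ)/def2-SVP in the gas phase. The path ends in `CO[C@H](CC(F)F)[Si](C)(C)C`, with a reaction energy of -61.8 kcal/mol in free energy (low modes after Grimme, 1 atm) between the minima at the two ends of the path at ωB97X-D/def2-SVP//B3LYP-D3(BJ)/def2-SVP in the gas phase. The height of the climb is the open question now. The barrier in free energy (low modes after Grimme, 1 atm) above the complex of the two partners in the gas phase, always with the saddle point and the minima on both sides as optimised at B3LYP-D3(BJ)/def2-SVP, comes to 8.4 kcal/mol at B3LYP-D3(BJ)/def2-SVP, 11.5 kcal/mol at B3LYP/6-31G(d), 9.3 kcal/mol at B3LYP-D3(BJ)/def2-TZVP, 11.0 kcal/mol at ωB97X-D/6-311+G(d,p) and 9.8 kcal/mol at ωB97X-D/def2-SVP. The blind forecast of 9.0 kcal/mol for the barrier in free energy (low modes after Grimme, 1 atm) above the complex of the two partners at ωB97X-D/def2-SVP//B3LYP-D3(BJ)/def2-SVP in the gas phase lies 0.8 kcal/mol under the calculated value and counts as a hit.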